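`[CH2:5]=[S+:7][O-:6].C=CC(=O)[CH:4]=[CH2:1]`

The ring in which the bonds change has five atoms: C5, S7, O6, C4 and C1. The step that closes it is drawn as `[CH2:5]=[S+:7][O-:6].C=CC(=O)[CH:4]=[CH2:1]>>C=CC(=O)[C@H:4]1[O:6][S:7][CH2:5][CH2:1]1`. As drawn, from left to right, this step is a 1,3-dipolar cycloaddition of a sulfine (a thiocarbonyl oxide) to an alkene.

What does the drawing say must happen? On the left, C5 is a methylene end bonded to S7, and S7 is bonded to O6; S7 carries the positive formal charge and O6 the negative one. On the right, C1 and C4 are the two carbons of a double bond, and C4 bears the carbonyl group, whose other double bond stays as drawn. Two bonds form, C5-C1 and O6-C4. C5-S7 drops to a single bond, and so does C1-C4. The saddle point on this path is exo, with the carbonyl group s-cis to the reacting C1-C4 double bond.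

How high is that saddle point, and does its height come as one number? What follows is electronic energy at ωB97M-V/def2-TZVP on geometries from B3LYP-D3(BJ)/def2-SVP in the gas phase wherever nothing else is named, with each barrier counted from the separated molecules. The step then has a 14.4 kcal/mol barrier in electronic energy above the separated molecules at ωB97M-V/def2-TZVP//B3LYP-D3(BJ)/def2-SVP in the gas phase.

What happens as bare electronic energy gives way to other kinds of energy? Zero-point energy brings a 16.2 kcal/mol barrier in electronic energy with zero-point energy above the separated molecules at ωB97M-V/def2-TZVP//B3LYP-D3(BJ)/def2-SVP in the gas phase. For enthalpy the calculation has a 15.4 kcal/mol barrier in enthalpy above the separated molecules at ωB97M-V/def2-TZVP//B3LYP-D3(BJ)/def2-SVP in the gas phase. Free energy brings a 28.3 kcal/mol barrier in free energy (harmonic, 1 atm) above the separated molecules at ωB97M-V/def2-TZVP//B3LYP-D3(BJ)/def2-SVP in the gas phase. With the low modes treated after Grimme, the step shows a 28.6 kcal/mol barrier in free energy (low modes after Grimme, 1 atm) above the separated molecules at ωB97M-V/def2-TZVP//B3LYP-D3(BJ)/def2-SVP in the gas phase.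

What does the standard state do? The standard state of a free energy for a dissolved species is the reference concentration at which that free energy is quoted, a set molarity in place of a set gas pressure. The harmonic treatment on this footing gives a 26.4 kcal/mol barrier in free energy (harmonic, 1 M) above the separated molecules at ωB97M-V/def2-TZVP//B3LYP-D3(BJ)/def2-SVP in the gas phase. The low-mode treatment gives a 26.7 kcal/mol barrier in free energy (low modes after Grimme, 1 M) above the separated molecules at ωB97M-V/def2-TZVP//B3LYP-D3(BJ)/def2-SVP in the gas phase.

What do other levels make of the same structures? Keeping the structures of the saddle point and of the minima on both sides as B3LYP-D3(BJ)/def2-SVP gave them, the barrier in electronic energy above the separated molecules in the gas phase is 2.9 kcal/mol at B3LYP-D3(BJ)/def2-SVP, 6.8 kcal/mol at M06-2X/6-31G(d), 8.8 kcal/mol at PBE0-D3(BJ)/def2-TZVP and 14.4 kcal/mol at ωB97M-V/def2-TZVP. Going from B3LYP-D3(BJ)/def2-SVP to M06-2X/6-31G(d)//B3LYP-D3(BJ)/def2-SVP, in electronic energy in the gas phase, raises the barrier, counted from the separated molecules, by 3.8 kcal/mol. Going from B3LYP-D3(BJ)/def2-SVP to PBE0-D3(BJ)/def2-TZVP//B3LYP-D3(BJ)/def2-SVP, in electronic energy in the gas phase, raises the barrier, counted from the separated molecules, by 5.8 kcal/mol.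

And a continuum around the molecules? Going from the gas phase to a conductor-like polarizable continuum model of acetonitrile at B3LYP-D3(BJ)/def2-SVP, in electronic energy, raises the barrier, counted from the separated molecules, by 2.1 kcal/mol. Going from the gas phase to the SMD (solvation model based on density) continuum model of acetonitrile at B3LYP-D3(BJ)/def2-SVP, in electronic energy, moves the barrier, counted from the separated molecules, by 0.7 kcal/mol, which counts as about the same. Going from the gas phase to a conductor-like polarizable continuum model of toluene at B3LYP-D3(BJ)/def2-SVP, in electronic energy, raises the barrier, counted from the separated molecules, by 1.2 kcal/mol. Going from the gas phase to the SMD (solvation model based on density) continuum model of toluene at B3LYP-D3(BJ)/def2-SVP, in electronic energy, moves the barrier, counted from the separated molecules, by 0.3 kcal/mol, which counts as about the same.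

Where does the step lead?

The ring forms with a reaction energy of -37.2 kcal/mol in electronic energy between the minima at the two ends of the path at B3LYP-D3(BJ)/def2-SVP in the gas phase.

The path ends with a reaction energy of -30.8 kcal/mol in electronic energy between the minima at the two ends of the path at ωB97M-V/def2-TZVP//B3LYP-D3(BJ)/def2-SVP in the gas phase.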